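Groups on the reacting atoms come first, read straight off the drawing: `CS[C:6](=[S:7])[O:4][C@H:2](C(C)=O)[CH2:3]c1ccccc1>>CS[C:6]([SH:7])=[O:4].CC(=O)/[CH:2]=[CH:3]\c1ccccc1`. The step drawn here, read from left to right, is a Chugaev elimination.

In `CS[C:6](=[S:7])[O:4][C@@H:2]([CH2:3]c1ccccc1)C(C)=O`, C2 is the stereocentre: it bears one hydrogen, an acetyl group, the oxygen O4 and the carbon C3. Next door, C3 is a methylene carbon carrying a phenyl ring, and one of its two hydrogens is named H3. O4 links C2 to C6. C6 is the thiocarbonyl carbon: besides O4 it bears a methylthio group, and it is doubly bonded to the sulfur S7. The acetyl group, the phenyl ring and the methylthio group stand outside the list of changing bonds and come through intact.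

Now the bonds. Two break and one forms, and three more change order. H3 moves over to sulfur: H3-C3 breaks and H3-S7 forms. On the oxygen side, C2-O4 breaks. C3-C2 rises to a double bond, O4-C6 rises to a double bond, and C6-S7 drops to a single bond. At the saddle point the reacting atoms form a ring of six atoms, running H3, S7, C6, O4, C2, C3 and back to H3.

One molecule goes in and two come out. In `CS[C:6](=[O:4])[SH:7]`, C6 is now a carbonyl carbon that bears the methylthio group and a thiol sulfur. `CC(=O)/[CH:2]=[CH:3]\c1ccccc1` is an enone with its new double bond between C2 and C3: C2 bears the acetyl group and one hydrogen, C3 the phenyl ring and one hydrogen, and the drawing puts acetyl and phenyl cis.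

Geometries from B3LYP-D3(BJ)/def2-SVP; on them electronic energies in the gas phase, barriers from the reactant at its lowest located minimum. At B3LYP-D3(BJ)/def2-SVP this step's barrier is 43.2 kcal/mol, at ωB97M-V/def2-TZVP 51.0 kcal/mol: a move by +7.8 kcal/mol. In its class, 73 steps computed alike, the same change comes to +6.2 kcal/mol in the median and to between +5.4 kcal/mol and +7.7 kcal/mol in eight of ten: this step lies over the upper end of that span. In eight of ten or more of these steps the class's median, added to the barrier at B3LYP-D3(BJ)/def2-SVP, gave the barrier at ωB97M-V/def2-TZVP to within 1.5 kcal/mol: on a next step of the class computed alike allow for that much. For this step the sum is 49.4 kcal/mol and the barrier at ωB97M-V/def2-TZVP 51.0 kcal/mol: 1.6 kcal/mol apart, outside the allowance; without the median added the miss is 7.8 kcal/mol; this step is itself among the 73 steps counted.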